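I read the drawing and commit to it: `CC(C)(C)/[CH:9]=[CH:5]/[N+](=O)[O-].C[C:8](=[O:3])[O:1][OH:2]>>CC(C)(C)[C@@H:9]1[C@@H:5]([N+](=O)[O-])[O:2]1.C[C:8]([OH:3])=[O:1]`. C9 carries the tert-butyl group and one hydrogen. C5 carries the nitro group and one hydrogen. C9 and C5 are joined by the double bond. In the second molecule, C8 carries a methyl group and the doubly bonded O3. C8 also holds O1, O1 holds O2, and O2 ends the chain with H2.

Now the bonds. C9-O2 forms. C5-O2 forms. So C9, C5 and O2 make a three-membered ring in the product, and C9-C5 drops to a single bond. O2-O1 breaks. O2-H2 breaks, and H2-O3 forms. The remaining fragment is a carboxylic acid: O1-C8 rises to a double bond and C8-O3 drops to a single bond.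

As drawn, from left to right, this step is an epoxidation of an alkene by a peracid (the Prilezhaev reaction).

I fix the ground next. The saddle point and the minima on both sides were optimised at B3LYP-D3(BJ)/def2-SVP, and every other level is a single point on those geometries. What is open? How high is the barrier at the geometry's own level? What does each other level give? How far does each one stand from the geometry's own value? The level is B3LYP-D3(BJ)/def2-SVP in the gas phase, the energies are given in electronic energy and a barrier is counted from the separated molecules, unless something else is named.

I begin at home, where the calculation gives a barrier of 15.3 kcal/mol in electronic energy above the separated molecules at B3LYP-D3(BJ)/def2-SVP in the gas phase. I keep that name and swap the basis set, and I get a barrier of 14.4 kcal/mol in electronic energy above the separated molecules at B3LYP-D3(BJ)/6-31G(d)//B3LYP-D3(BJ)/def2-SVP in the gas phase. Now I change the functional and take its two basis sets in turn. One single point yields a barrier of 30.3 kcal/mol in electronic energy above the separated molecules at M06-2X/6-311+G(d,p)//B3LYP-D3(BJ)/def2-SVP in the gas phase. Its partner yields a barrier of 32.8 kcal/mol in electronic energy above the separated molecules at M06-2X/def2-TZVP//B3LYP-D3(BJ)/def2-SVP in the gas phase. Two names remain on my list. The next one has a barrier of 28.9 kcal/mol in electronic energy above the separated molecules at ωB97M-V/def2-TZVP//B3LYP-D3(BJ)/def2-SVP in the gas phase. The last one has a barrier of 26.3 kcal/mol in electronic energy above the separated molecules at ωB97X-D/6-311+G(d,p)//B3LYP-D3(BJ)/def2-SVP in the gas phase.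

What about the two ends of the step? I walk the same list. At home I write down a reaction energy that comes to -48.3 kcal/mol in electronic energy between the separate, relaxed molecules of the two sides at B3LYP-D3(BJ)/def2-SVP in the gas phase. Its neighbour on the list has a reaction energy that comes to -45.7 kcal/mol in electronic energy between the separate, relaxed molecules of the two sides at B3LYP-D3(BJ)/6-31G(d)//B3LYP-D3(BJ)/def2-SVP in the gas phase. The next pair starts with a reaction energy that comes to -54.9 kcal/mol in electronic energy between the separate, relaxed molecules of the two sides at M06-2X/6-311+G(d,p)//B3LYP-D3(BJ)/def2-SVP in the gas phase. It goes on with a reaction energy that comes to -53.1 kcal/mol in electronic energy between the separate, relaxed molecules of the two sides at M06-2X/def2-TZVP//B3LYP-D3(BJ)/def2-SVP in the gas phase. I note a reaction energy that comes to -50.1 kcal/mol in electronic energy between the separate, relaxed molecules of the two sides at ωB97M-V/def2-TZVP//B3LYP-D3(BJ)/def2-SVP in the gas phase. The list ends with a reaction energy that comes to -52.3 kcal/mol in electronic energy between the separate, relaxed molecules of the two sides at ωB97X-D/6-311+G(d,p)//B3LYP-D3(BJ)/def2-SVP in the gas phase.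

Now the last question, how far each level stands from home. I keep the order and go one level at a time. In electronic energy in the gas phase, the change from B3LYP-D3(BJ)/def2-SVP to B3LYP-D3(BJ)/6-31G(d)//B3LYP-D3(BJ)/def2-SVP moves the barrier, counted from the separated molecules, by 0.9 kcal/mol: the two values count as about the same. On to the next name. In electronic energy in the gas phase, the change from B3LYP-D3(BJ)/def2-SVP to M06-2X/6-311+G(d,p)//B3LYP-D3(BJ)/def2-SVP raises the barrier, counted from the separated molecules, by 15.0 kcal/mol. I stay with that name for its second basis set. In electronic energy in the gas phase, the change from B3LYP-D3(BJ)/def2-SVP to M06-2X/def2-TZVP//B3LYP-D3(BJ)/def2-SVP raises the barrier, counted from the separated molecules, by 17.5 kcal/mol. Two entries are left. In electronic energy in the gas phase, the change from B3LYP-D3(BJ)/def2-SVP to ωB97M-V/def2-TZVP//B3LYP-D3(BJ)/def2-SVP raises the barrier, counted from the separated molecules, by 13.6 kcal/mol. I finish the list. In electronic energy in the gas phase, the change from B3LYP-D3(BJ)/def2-SVP to ωB97X-D/6-311+G(d,p)//B3LYP-D3(BJ)/def2-SVP raises the barrier, counted from the separated molecules, by 11.0 kcal/mol.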